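The reactant `Fc1c(F)c(F)c([C:6]2=[CH:11][CH2:3][CH:7]=[CH:1][CH2:10]2)c(F)c1F` is a six-membered carbon ring with two double bonds and two methylene carbons, and one ring carbon carries a pentafluorophenyl group. That group stands on C6, which is bonded directly to the methylene carbon C10. The other methylene carbon, C3, lies across the ring from C10 and has C11 and C7 as neighbours. The ring double bonds are drawn at C6-C11 and C1-C7. Each methylene carbon gives up one hydrogen: the C3-H3 and C10-H10 bonds break and the H3-H10 bond forms, which leaves the product `Fc1c(F)c(F)c(-c2ccccc2)c(F)c1F` beside molecular hydrogen.

The forecaster reasoned that both hydrogens leave in one concerted, pericyclic event. The forecaster argued that the barrier should be set by two strong bonds from carbon to hydrogen stretching while the new bond between the hydrogens is only partly made. It expected the new benzene ring to nearly balance the exchange of two bonds to carbon for one bond between hydrogens. The forecaster argued that conjugation between the two rings of the product and the electron-poor fluorinated ring should slightly favour the product. The forecaster concluded that the step should run downhill.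

One saddle point carries several barriers, depending on the kind of energy and the level quoted. Energies are given in electronic energy at ωB97M-V/def2-TZVP//B3LYP-D3(BJ)/def2-SVP in the gas phase, unless something else is named, and a barrier is counted from the reactant at its lowest located minimum. On that footing the calculation finds a barrier of 49.7 kcal/mol in electronic energy above the reactant at its lowest located minimum at ωB97M-V/def2-TZVP//B3LYP-D3(BJ)/def2-SVP in the gas phase. The blind forecast of 45.0 kcal/mol for the barrier in electronic energy above the reactant at its lowest located minimum at ωB97M-V/def2-TZVP//B3LYP-D3(BJ)/def2-SVP in the gas phase came out 4.7 kcal/mol too low. For the balance between the two sides, the computed result is a reaction energy in electronic energy between the separate, relaxed molecules of the two sides at ωB97M-V/def2-TZVP//B3LYP-D3(BJ)/def2-SVP in the gas phase that comes to 1.4 kcal/mol. The blind forecast of -4.0 kcal/mol for the reaction energy in electronic energy between the separate, relaxed molecules of the two sides at ωB97M-V/def2-TZVP//B3LYP-D3(BJ)/def2-SVP in the gas phase came out 5.4 kcal/mol too low.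

The next question is what the barrier becomes once vibrations enter. Zero-point energy is the vibrational energy that a molecule keeps even in its lowest vibrational state. Including it, the step shows a barrier of 45.3 kcal/mol in electronic energy with zero-point energy above the reactant at its lowest located minimum at ωB97M-V/def2-TZVP//B3LYP-D3(BJ)/def2-SVP in the gas phase. The enthalpy counterpart is a barrier of 44.7 kcal/mol in enthalpy above the reactant at its lowest located minimum at ωB97M-V/def2-TZVP//B3LYP-D3(BJ)/def2-SVP in the gas phase. Harmonic treatment of the vibrations then brings a barrier of 46.1 kcal/mol in free energy (harmonic, 1 atm) above the reactant at its lowest located minimum at ωB97M-V/def2-TZVP//B3LYP-D3(BJ)/def2-SVP in the gas phase. Handling the low modes after Grimme yields a barrier of 45.9 kcal/mol in free energy (low modes after Grimme, 1 atm) above the reactant at its lowest located minimum at ωB97M-V/def2-TZVP//B3LYP-D3(BJ)/def2-SVP in the gas phase. The other standard state gives a barrier of 45.9 kcal/mol in free energy (low modes after Grimme, 1 M) above the reactant at its lowest located minimum at ωB97M-V/def2-TZVP//B3LYP-D3(BJ)/def2-SVP in the gas phase.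

The remaining variable is the electronic method applied to fixed structures. With the saddle point and the minima on both sides kept as optimised at B3LYP-D3(BJ)/def2-SVP, the barrier in electronic energy above the reactant at its lowest located minimum in the gas phase comes to 45.9 kcal/mol at B3LYP-D3(BJ)/def2-SVP, 46.5 kcal/mol at B3LYP-D3(BJ)/def2-TZVP, 51.6 kcal/mol at ωB97X-D/def2-TZVP and 49.7 kcal/mol at ωB97M-V/def2-TZVP. For the basis set, in electronic energy in the gas phase, the change from B3LYP-D3(BJ)/def2-SVP to B3LYP-D3(BJ)/def2-TZVP//B3LYP-D3(BJ)/def2-SVP moves the barrier, counted from the reactant at its lowest located minimum, by 0.5 kcal/mol, which counts as about the same. Changing the functional as well brings a separate shift: in electronic energy in the gas phase, the change from B3LYP-D3(BJ)/def2-SVP to ωB97X-D/def2-TZVP//B3LYP-D3(BJ)/def2-SVP raises the barrier, counted from the reactant at its lowest located minimum, by 5.6 kcal/mol.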